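On seeing the two imines, the forecaster thought of an ene-type reaction in which a hydrogen shift and a new bond between heavy atoms would go through one cyclic arrangement. The drawn structures set the frame. Partner A is `[CH2:9]=[N:1][CH3:7]`, which bears N1, H7, C7 and C9, and partner B is `[CH2:2]=[N:6]C(C)O`, which bears C2 and N6. In the drawing, C9-N6 forms and C2-H7 forms, while C7-H7 breaks. The reacting atoms C2, H7, C7, N1, C9 and N6 make up a ring of six atoms at the transition state.

For the barrier, the forecaster reasoned that the methyl group of the simple imine offers a hydrogen whose bond to carbon should be hard to loosen. It thought that giving up the double bond between carbon and nitrogen would be costly as well. The forecaster judged that the nitrogen next to the carbon bearing the hydroxyl and methyl groups should attack reasonably well. It reasoned that the hydroxyl group might steady the complex of the two molecules and that the climb counted from that complex would grow a little. The forecaster saw no charge to spread out, and it expected a climb on the high side.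

For the geometry, the forecaster assumed that the hydrogen would already be on the move while the heavy atoms would still stand apart. It therefore expected a clearly stretched bond from the methyl carbon to the hydrogen and a long contact between carbon and nitrogen. With both changes pictured as partway through, the forecaster concluded that the transition state would be central.

Now to the calculated geometry, starting with the heavy atoms. The optimised saddle point has a C9-N6 distance of 1.59 Å at the transition state, against a C9-N6 distance of 1.44 Å at the product end of the path. On this contact, the blind forecast of 2.00 Å for C9-N6 at the transition state is 0.41 Å longer than the calculated value. The hydrogen comes next: the same structure shows a C7-H7 distance of 1.20 Å, set beside a C7-H7 distance of 1.10 Å at the reactant end of the path. The blind forecast of 1.35 Å for C7-H7 at the transition state is 0.15 Å longer than the calculated value and counts as a hit. On the accepting side, the calculation finds a C2-H7 distance of 1.76 Å.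

How far has each bond come? A word on the measure: by bond order is meant the Wiberg bond order in the IAO basis, by charge the IAO charge, at B3LYP-D3(BJ)/def2-SVP. By that measure C9-N6 stands at 76% of its change in bond order at the transition state, whereas C7-H7 stands at 22% of its change in bond order. For the hydrogen's new bond, C2-H7 stands at 22% of its change in bond order. Over all of them, on average the three forming and breaking bonds stand at 40% of their change in bond order. As to where the saddle point lies between the two ends, the blind forecast that the transition state would be central does not hold: the transition state is early.

That leaves the energies, and their convention is quickly said: what follows is electronic energy at M06-2X/def2-TZVP on geometries from B3LYP-D3(BJ)/def2-SVP in the gas phase wherever nothing else is named, with each barrier counted from the complex of the two partners. The step ends with a reaction energy of -15.7 kcal/mol in electronic energy between the minima at the two ends of the path at M06-2X/def2-TZVP//B3LYP-D3(BJ)/def2-SVP in the gas phase. The climb itself comes out as a barrier of 31.9 kcal/mol in electronic energy above the complex of the two partners at M06-2X/def2-TZVP//B3LYP-D3(BJ)/def2-SVP in the gas phase. Against this number, the blind forecast of 35.0 kcal/mol for the barrier in electronic energy above the complex of the two partners at M06-2X/def2-TZVP//B3LYP-D3(BJ)/def2-SVP in the gas phase lies 3.1 kcal/mol over the calculated value.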